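`COC=[C:6]=[O:3].C[C:9](F)=[C:2]=O`

Two bonds have to be made: C9-C6 and C2-O3. What has to give way? Neither molecule loses an atom, yet C9-C2 drops to a single bond and C6-O3 drops to a single bond. Who are the partners? In `COC=[C:6]=[O:3]`, C6 is the ketene carbon that bears O3, and a methoxy group stands on the neighbouring carbon. In `C[C:9](F)=[C:2]=O`, C2 is the ketene carbon that bears the oxygen, and C9 carries a methyl group and a fluorine. The drawn product `CO/C=[C:6]1/[O:3][C:2](=O)[C@@:9]1(C)F` contains a four-membered ring of C9, C6, O3 and C2, with a carbonyl group on C2 and an exocyclic double bond on C6.

As drawn, from left to right, this step is a [2+2] cycloaddition of two ketenes to a 4-alkylidene beta-lactone (the diketene type).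

What has to be known about this step? How high does the saddle point stand above the two separate ketenes, what energy lies between the two sides, and how far does each figure depend on the level? The origin of the structures comes first. The saddle point and the minima on both sides were optimised at B3LYP-D3(BJ)/def2-SVP, and every other level here is a single point on those geometries.

Before any number, the convention: unless something else is named, an energy here is an electronic energy at B3LYP-D3(BJ)/def2-SVP in the gas phase, and a barrier is counted from the separated molecules. How high, then, is the saddle point? The calculation gives a barrier in electronic energy above the separated molecules at B3LYP-D3(BJ)/def2-SVP in the gas phase that comes to 7.6 kcal/mol. And what lies between the two sides? Next comes a -49.5 kcal/mol reaction energy in electronic energy between the separate, relaxed molecules of the two sides at B3LYP-D3(BJ)/def2-SVP in the gas phase.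

Does the figure for the barrier belong to the saddle point, or to the level? A sceptic has to ask each level in turn. The next level keeps the basis set and changes the functional. What does a single point there find for the barrier? The structures now carry a barrier in electronic energy above the separated molecules at PBE0-D3(BJ)/def2-SVP//B3LYP-D3(BJ)/def2-SVP in the gas phase that comes to 5.9 kcal/mol. What about the two sides? The computed answer is a -57.3 kcal/mol reaction energy in electronic energy between the separate, relaxed molecules of the two sides at PBE0-D3(BJ)/def2-SVP//B3LYP-D3(BJ)/def2-SVP in the gas phase. How large is the shift in the barrier? Going from B3LYP-D3(BJ)/def2-SVP to PBE0-D3(BJ)/def2-SVP//B3LYP-D3(BJ)/def2-SVP, in electronic energy in the gas phase, lowers the barrier, counted from the separated molecules, by 1.7 kcal/mol.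

A further level changes functional and basis set at once, and the same questions open again. What barrier stands on these structures now? This single point yields a barrier in electronic energy above the separated molecules at ωB97M-V/def2-TZVP//B3LYP-D3(BJ)/def2-SVP in the gas phase that comes to 10.4 kcal/mol. And for the two sides? The calculation arrives at a -50.2 kcal/mol reaction energy in electronic energy between the separate, relaxed molecules of the two sides at ωB97M-V/def2-TZVP//B3LYP-D3(BJ)/def2-SVP in the gas phase. What is the shift against the level of the geometry? Going from B3LYP-D3(BJ)/def2-SVP to ωB97M-V/def2-TZVP//B3LYP-D3(BJ)/def2-SVP, in electronic energy in the gas phase, raises the barrier, counted from the separated molecules, by 2.8 kcal/mol.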